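Which groups sit at the reacting atoms of `CCC[C:3]#[C:8][C:6]1([O:5][S:4]C)CCC1>>CCC[C:3](=[C:8]=[C:6]1CCC1)[S@@:4](C)=[O:5]`? In the reactant, C3 is one end of the alkyne and carries a propyl chain. C8, the other alkyne carbon, is bonded to C6, a carbon of a cyclobutane ring. C6 also bears O5, and O5 is bonded to S4, which carries a methyl group.

As drawn, from left to right, this step is a [2,3]-sigmatropic rearrangement of a propargylic sulfenate to an allenyl sulfoxide.

Which bonds change, and between which atoms? C3-S4 forms, joining the alkyne end to sulfur, and C6-O5 breaks, detaching the oxygen from the ring carbon. O5-S4 rises to a double bond. C8-C6 rises to a double bond, and C3-C8 drops to a double bond. At the saddle point, C3, C8, C6, O5 and S4 form a ring of five atoms.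

What is new in the product? C3 now bears S4 as well as its propyl chain, and C3, C8 and C6 make up an allene that ends in the cyclobutane ring. S4 is a stereocentre bearing C3, O5 and the methyl group.

Geometries from B3LYP-D3(BJ)/def2-SVP; on them electronic energies in the gas phase, barriers from the reactant at its lowest located minimum. This step's barrier reads 23.4 kcal/mol at B3LYP-D3(BJ)/def2-SVP and 17.4 kcal/mol at B3LYP-D3(BJ)/def2-TZVP, a move by -6.0 kcal/mol. The median move among 138 steps of its class computed alike is -5.2 kcal/mol; eight of ten moves range from -6.1 kcal/mol to -4.3 kcal/mol: this step lies inside that span. For a next step computed alike expect the barrier at B3LYP-D3(BJ)/def2-TZVP within 0.9 kcal/mol of its barrier at B3LYP-D3(BJ)/def2-SVP plus the class's median: among the steps counted the allowance covered eight of ten or more. Left as it stands, this step's 23.4 kcal/mol at B3LYP-D3(BJ)/def2-SVP lies 6.0 kcal/mol from its barrier at B3LYP-D3(BJ)/def2-TZVP; the sum with the median, 18.2 kcal/mol, is 0.8 kcal/mol off, within the allowance. The 138 steps counted do not include this step.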